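Start from the drawing of `C1[C@H:8]([CH3:6])[C@@H:7]1[C:3]#[N:2]`. It is a three-membered carbon ring with two substituents on neighbouring ring carbons: C8 carries the methyl group C6, and C7 carries the cyano group, C3 triply bonded to N2. H6 is one of the methyl hydrogens on C6. The third ring carbon is a plain methylene and keeps both of its bonds.

The product `C([CH:8]=[CH2:6])[CH:7]=[C:3]=[NH:2]` is an open chain. To get there, H6 has to leave the methyl carbon and end up on the nitrogen: C6-H6 breaks and N2-H6 forms. The ring bond between the two substituted carbons, C8-C7, breaks. What is left rearranges around these changes: C6-C8 rises to a double bond, giving a terminal vinyl group, C7-C3 rises to a double bond, and C3-N2 drops to a double bond. The whole step reads `C1[C@H:8]([CH3:6])[C@@H:7]1[C:3]#[N:2]>>C([CH:8]=[CH2:6])[CH:7]=[C:3]=[NH:2]`.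

Tracing the atoms that take part, N2, C3, C7, C8, C6 and H6, the reacting atoms form a ring of six atoms at the saddle point.

What does it cost to reach that saddle point? And how does the answer depend on the level that is asked? The saddle point and the minima on both sides were optimised at one level, and the other levels are single points on those geometries. For the conventions, the level is B3LYP-D3(BJ)/def2-SVP in the gas phase and the energies are given in electronic energy, unless something else is named; a barrier is counted from the minimum at the reactant end of the path.

The shifts come before the barriers. On the dispersion term, at B3LYP-D3(BJ)/def2-SVP, in electronic energy, the D3(BJ) dispersion term lowers the barrier, counted from the minimum at the reactant end of the path, by 1.7 kcal/mol. For the change of level, going from B3LYP-D3(BJ)/def2-SVP to ωB97M-V/def2-TZVP//B3LYP-D3(BJ)/def2-SVP, in electronic energy in the gas phase, raises the barrier, counted from the minimum at the reactant end of the path, by 6.7 kcal/mol.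

Now the barriers themselves, for this one hydrogen transfer with ring opening: the barrier in electronic energy above the minimum at the reactant end of the path in the gas phase, always with the saddle point and the minima on both sides as optimised at B3LYP-D3(BJ)/def2-SVP, comes to 48.8 kcal/mol at B3LYP-D3(BJ)/def2-SVP, 50.5 kcal/mol at B3LYP/def2-SVP and 55.5 kcal/mol at ωB97M-V/def2-TZVP.

How does the open-chain product lie against the cyclopropane? The geometry's own level gives a reaction energy in electronic energy between the minima at the two ends of the path at B3LYP-D3(BJ)/def2-SVP in the gas phase that comes to 21.2 kcal/mol. With the dispersion term left off, the calculation finds a reaction energy in electronic energy between the minima at the two ends of the path at B3LYP/def2-SVP//B3LYP-D3(BJ)/def2-SVP in the gas phase that comes to 20.9 kcal/mol. The third level returns a reaction energy in electronic energy between the minima at the two ends of the path at ωB97M-V/def2-TZVP//B3LYP-D3(BJ)/def2-SVP in the gas phase that comes to 24.2 kcal/mol.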